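Groups at the reacting atoms in `C#[C:9][C:4](C)(C)[NH:8][C:7](C)=O>>C[C:4](C)=[NH:8].C#[C:9][C:7](C)=O`, as drawn: C4 bears two methyl groups and is bonded to both C9 and N8, C9 is the inner carbon of a terminal alkyne, N8 is an amide nitrogen with one hydrogen, and C7 is the amide carbonyl carbon, bearing the oxygen and a methyl group. What changes in this step is this: a carbon-carbon bond forms, a carbon-carbon bond breaks, a carbon-nitrogen bond breaks and a carbon-nitrogen single bond becomes a double bond; the class of this step holds steps that start from one molecule, taken from two public data sets and computed anew, that share one pattern of such changes with it. The sorting looks at the changing bonds and at which of them share an atom, at nothing beyond in the molecule; the members hold up to 10 non-hydrogen atoms. The reactant is a single open-chain secondary amide, and the step splits it into two molecules. Two single bonds are lost: C4-C9, which ties the alkyne to the carbon with the two methyl groups, and N8-C7, the amide bond. At the saddle point C4, C9, C7 and N8 form a ring of four atoms. The new bond C7-C9 joins two atoms that are separated in the reactant by N8 and C4. C7-C9 forms: in methyl ethynyl ketone, the carbonyl carbon C7 now bears the alkyne directly. C4-N8 rises to a double bond: in acetone imine, C4 now has N8 as its doubly bonded partner. The geometries come from B3LYP-D3(BJ)/def2-SVP; the barriers, electronic energies in the gas phase, count from the minimum at the reactant end of the path. This step's barrier is 79.9 kcal/mol at B3LYP/def2-SVP and 79.5 kcal/mol at B3LYP-D3(BJ)/def2-SVP: it moves by -0.4 kcal/mol. That move has a median of -0.6 kcal/mol in its class (162 steps computed alike) and runs from -1.7 kcal/mol to +0.2 kcal/mol in eight of ten: this step lies inside that span. The class's median move, -0.6 kcal/mol, is smaller than the allowance, so it is the allowance that counts; the barrier at B3LYP-D3(BJ)/def2-SVP of a next step computed alike is estimated by its barrier at B3LYP/def2-SVP with the class's median added, give or take 1.1 kcal/mol: eight of ten or more of the counted steps lay inside. Left as it stands, this step's 79.9 kcal/mol at B3LYP/def2-SVP lies 0.4 kcal/mol from its barrier at B3LYP-D3(BJ)/def2-SVP; with the median added the sum reads 79.3 kcal/mol and misses by 0.2 kcal/mol: within the allowance. This step belongs to the 162 steps counted.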